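`O=C(C(F)(F)F)[CH:3]=[CH2:7].C[C:10](=[O:6])[O:8][OH:9]>>O=C(C(F)(F)F)[C@H:3]1[CH2:7][O:9]1.C[C:10]([OH:6])=[O:8]`

`O=C(C(F)(F)F)[CH:3]=[CH2:7].FC(F)(F)[C:10](=[O:6])[O:8][OH:9]>>O=C(C(F)(F)F)[C@H:3]1[CH2:7][O:9]1.FC(F)(F)[C:10]([OH:6])=[O:8]`

Read from left to right, both reactions drawn here are of one class: each is an epoxidation of an alkene by a peracid (the Prilezhaev reaction).

Both reactions start from one and the same alkene, trifluoromethyl vinyl ketone, in which C3 and C7 are joined by a double bond. C7 is a terminal methylene carbon, and C3 carries the ketone carbonyl, whose own trifluoromethyl substituent belongs to the alkene in the methyl member and in the trifluoromethyl member alike. The oxidant in each reaction is a peracid: C10 is double-bonded to O6 and single-bonded to O8, O8 is bonded to O9, and O9 carries H9. The bond changes are identical in the two reactions. Three bonds form: C7-O9, C3-O9 and H9-O6. Two bonds break: O9-O8 and O9-H9. As drawn, C7-C3 drops to a single bond, O8-C10 rises to a double bond, and C10-O6 drops to a single bond.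

The one group that is changed is the substituent on C10: a methyl group in the methyl member, a trifluoromethyl group in the trifluoromethyl member. C10 belongs to no bond that forms or breaks, while its neighbours O6 and O8 each do. The peracid is thus peracetic acid in the methyl member and trifluoroperacetic acid in the trifluoromethyl member.

O9 ends up bridging C3 and C7 in a ring of three atoms, an epoxide that keeps the trifluoroacetyl group on C3 and is the same product in both reactions. The second product carries the former H9 on O6: acetic acid in the methyl member, trifluoroacetic acid in the trifluoromethyl member.

One set of geometries, from B3LYP-D3(BJ)/def2-SVP, serves both levels; the zero of both barriers is the separated molecules; a gap is called only where it is larger than 1.0 kcal/mol; the numbers compared are electronic energies in the gas phase.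

At B3LYP-D3(BJ)/def2-SVP one finds a barrier of 16.0 kcal/mol for the methyl member and of 13.0 kcal/mol for the trifluoromethyl member: the two lie 3.0 kcal/mol apart, and the trifluoromethyl member has the lower barrier.

At B3LYP-D3(BJ)/def2-TZVP, the methyl member has a barrier of 18.3 kcal/mol and the trifluoromethyl member one of 14.6 kcal/mol: the trifluoromethyl member has the lower barrier, by 3.7 kcal/mol.

With the change of level the methyl member's barrier moves by +2.3 kcal/mol and the trifluoromethyl member's by +1.6 kcal/mol; the gap between the two, counted as the trifluoromethyl member's barrier less the methyl member's, changes from -3.0 kcal/mol to -3.7 kcal/mol, by 0.7 kcal/mol.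

For the 551 pairs counted in this class, which 404 reactions make up, the median size of a barrier's move is 1.8 kcal/mol, that of a gap's move 0.5 kcal/mol; 1.0 kcal/mol or less is the move of eight gaps in ten; counted over the 390 pairs whose gap is called at B3LYP-D3(BJ)/def2-SVP: the same order at B3LYP-D3(BJ)/def2-TZVP in 355, the other order in none, too close to call in 35; this pair is one of those counted.

For a further pair of this class, the gap at B3LYP-D3(BJ)/def2-TZVP is estimated as the gap at B3LYP-D3(BJ)/def2-SVP, plus or minus 1.0 kcal/mol in eight cases of ten; the barriers themselves move at least twice as far: 1.8 kcal/mol in the median against 0.5 kcal/mol; these numbers leave aside how near either level comes to the truth.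

Here the gap moves by 0.7 kcal/mol, which is within the allowance of 1.0 kcal/mol; the order of the two holds, with the trifluoromethyl member the lower at B3LYP-D3(BJ)/def2-SVP as at B3LYP-D3(BJ)/def2-TZVP.

How often such an estimate holds was counted on some computed cases of the class; for further cases it may hold less often.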